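What is the barrier of the step `C=C(F)/[CH:5]=[CH:8]\[CH:2]=[CH:3]/[CH2:9]C>>C=C(F)[CH2:5]/[CH:8]=[CH:2]\[CH:3]=[CH:9]\C`, and how does its value depend on the way it is counted?

C9 carries H9 and a methyl group. C5, at the other end of the chain, carries a vinyl group with fluorine on its inner carbon. The chain between them runs C5, C8, C2, C3, C9, with double bonds drawn at C8-C5 and C3-C2. On going to the product, H9-C5 forms and H9-C9 breaks. C9-C3 rises to a double bond, C2-C8 rises to a double bond, C3-C2 drops to a single bond and C8-C5 drops to a single bond. The step drawn here, read from left to right, is a [1,5]-sigmatropic hydrogen shift.

The forecaster reasoned that the methyl group would make H9-C9 slightly easier to break. It reasoned that the fluorovinyl group on C5 would extend conjugation into the transition state and lower the barrier a little. The forecaster expected a small net effect from the fluorine. The barrier should then lie somewhat below that of a bare hydrocarbon frame. The forecaster reasoned that a conjugated triene would give way to a diene with an isolated fluorovinyl group, so one unit of conjugation should be lost. The new trans arrangement at the methyl end should recover part of that cost. The forecaster expected a mildly uphill step.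

A number needs a convention, and here the level is ωB97M-V/def2-TZVP//B3LYP-D3(BJ)/def2-SVP in the gas phase and the energies are given in electronic energy, unless something else is named; a barrier is counted from the reactant at its lowest located minimum. The calculation gives a barrier of 38.9 kcal/mol in electronic energy above the reactant at its lowest located minimum at ωB97M-V/def2-TZVP//B3LYP-D3(BJ)/def2-SVP in the gas phase. The blind forecast of 34.0 kcal/mol for the barrier in electronic energy above the reactant at its lowest located minimum at ωB97M-V/def2-TZVP//B3LYP-D3(BJ)/def2-SVP in the gas phase was 4.9 kcal/mol too low.

The minimum at the reactant end of the path offers a second starting point, and counting from it yields a barrier of 35.6 kcal/mol in electronic energy above the minimum at the reactant end of the path at ωB97M-V/def2-TZVP//B3LYP-D3(BJ)/def2-SVP in the gas phase.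

The level of theory is the next thing to vary. With the saddle point and the minima on both sides kept as optimised at B3LYP-D3(BJ)/def2-SVP, the barrier in electronic energy above the reactant at its lowest located minimum in the gas phase comes to 37.9 kcal/mol at B3LYP-D3(BJ)/def2-SVP, 42.3 kcal/mol at B3LYP/6-31G(d), 38.9 kcal/mol at M06-2X/6-311+G(d,p), 35.8 kcal/mol at PBE0-D3(BJ)/def2-TZVP and 38.9 kcal/mol at ωB97M-V/def2-TZVP. Three of these entries also come as shifts. In electronic energy in the gas phase, the change from B3LYP-D3(BJ)/def2-SVP to B3LYP/6-31G(d)//B3LYP-D3(BJ)/def2-SVP raises the barrier, counted from the reactant at its lowest located minimum, by 4.4 kcal/mol. Then, in electronic energy in the gas phase, the change from B3LYP-D3(BJ)/def2-SVP to M06-2X/6-311+G(d,p)//B3LYP-D3(BJ)/def2-SVP moves the barrier, counted from the reactant at its lowest located minimum, by 1.0 kcal/mol, which counts as about the same. Beside these stands the third: in electronic energy in the gas phase, the change from B3LYP-D3(BJ)/def2-SVP to PBE0-D3(BJ)/def2-TZVP//B3LYP-D3(BJ)/def2-SVP lowers the barrier, counted from the reactant at its lowest located minimum, by 2.1 kcal/mol.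

Solvent comes at the end, with two continuum models for each of two media. Going from the gas phase to a conductor-like polarizable continuum model of acetonitrile at B3LYP-D3(BJ)/def2-SVP, in electronic energy, moves the barrier, counted from the reactant at its lowest located minimum, by 0.5 kcal/mol, which counts as about the same, and going from the gas phase to the SMD (solvation model based on density) continuum model of acetonitrile at B3LYP-D3(BJ)/def2-SVP, in electronic energy, moves the barrier, counted from the reactant at its lowest located minimum, by 0.5 kcal/mol, which counts as about the same. The second medium is next. Going from the gas phase to a conductor-like polarizable continuum model of toluene at B3LYP-D3(BJ)/def2-SVP, in electronic energy, moves the barrier, counted from the reactant at its lowest located minimum, by 0.2 kcal/mol, which counts as about the same, and going from the gas phase to the SMD (solvation model based on density) continuum model of toluene at B3LYP-D3(BJ)/def2-SVP, in electronic energy, moves the barrier, counted from the reactant at its lowest located minimum, by 0.3 kcal/mol, which counts as about the same.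

That leaves the place where the step leads. The step shows a reaction energy in electronic energy between the minima at the two ends of the path at ωB97M-V/def2-TZVP//B3LYP-D3(BJ)/def2-SVP in the gas phase that comes to -2.6 kcal/mol. The path also carries a reaction energy in electronic energy between the minima at the two ends of the path at B3LYP-D3(BJ)/def2-SVP in the gas phase that comes to -1.1 kcal/mol. The step then has a reaction energy in electronic energy between the separate, relaxed molecules of the two sides at ωB97M-V/def2-TZVP//B3LYP-D3(BJ)/def2-SVP in the gas phase that comes to -0.9 kcal/mol. The blind forecast of 3.0 kcal/mol for the reaction energy in electronic energy between the separate, relaxed molecules of the two sides at ωB97M-V/def2-TZVP//B3LYP-D3(BJ)/def2-SVP in the gas phase was 3.9 kcal/mol too high.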